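Groups off the drawing, starting from the whole step: `C[C:4](/[CH:2]=[C:1](/c1cccc([N+](=O)[O-])c1)[CH:5]=[CH2:8])=[C:6]=O>>C[C:4]1=[CH:2][C:1](c2cccc([N+](=O)[O-])c2)=[CH:5][CH2:8][C:6]1=O`. As drawn, from left to right, this step is a six-electron ring closure of a dienylketene to a cyclohexa-2,4-dienone.

C6 is the ketene carbon: it has a double bond to oxygen and a double bond to C4, and it bears no hydrogen. C4 carries a methyl group, which puts that methyl right next to C6. C4 also has a single bond to C2, a carbon with one hydrogen. C2 is double-bonded to C1. C1 carries an aryl ring with a nitro group in the meta position, two bonds away from C8. C1 is singly bonded to C5, a carbon with one hydrogen, and C5 is double-bonded to C8. C8 is a methylene end with two hydrogens and no other group on it.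

The reactant is an open chain with C6 at one end and C8 at the other. C6-C8 forms, and that is the one new bond of the step. C6-C4 drops to a single bond. C2-C1 drops to a single bond. C5-C8 drops to a single bond. C4-C2 rises to a double bond, and C1-C5 rises to a double bond.

The product has a six-membered carbon ring, running C6, C4, C2, C1, C5, C8. In it, C6 is the ring ketone carbon, and C8 is a ring methylene lying between C5 and C6.

A barrier is counted from the minimum at the reactant end of the path; one level serves throughout, B3LYP-D3(BJ)/def2-SVP, and the energies are electronic; no structure was relaxed in a solvent model: each such model acts on the gas-phase geometries as they are. This step's barrier stands at 6.4 kcal/mol in the gas phase and at 5.9 kcal/mol in a conductor-like polarizable continuum model of acetonitrile, a shift of -0.5 kcal/mol with the change of medium. In the class as counted, 67 steps, the shifts centre on a median of -0.4 kcal/mol, with eight of ten inside -0.5 kcal/mol to -0.1 kcal/mol; this step belongs to those counted and lies at the lower edge of that span. With a further step of the class in view, the class's rule gives that step's barrier in the conductor-like model of acetonitrile as the one in the gas phase less 0.4 kcal/mol; the margin on that is 0.3 kcal/mol, the farthest that the span runs from its median; the margin is on the shift alone, not on how true the continuum model is; with 0.3 kcal/mol of margin on 0.4 kcal/mol, eight cases of ten share the sign of the shift, while its size runs from -0.5 kcal/mol to -0.1 kcal/mol. This step's barrier by the rule is 6.4 kcal/mol less 0.4 kcal/mol, which is 6.0 kcal/mol; in the conductor-like model of acetonitrile the calculation finds 5.9 kcal/mol; the gap, 0.1 kcal/mol, lies inside the margin; had nothing been taken off, 0.5 kcal/mol would lie between the two.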